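Let us begin with what is on the board, the two partners `[CH:2]#[N+:9][CH2-:5]` and `C[Se][CH:8]=[CH2:7]`. C2 carries one hydrogen and a triple bond to N9, and C5 is a methylene end on that same nitrogen. The formal charges put a plus on N9 and a minus on C5. On the other partner, a methylselanyl group sits on C8, and C7 is the bare methylene end of the double bond. We can write the whole step as `[CH:2]#[N+:9][CH2-:5].C[Se][CH:8]=[CH2:7]>>C[Se][C@H:8]1[CH2:5][N:9]=[CH:2][CH2:7]1`. As drawn, from left to right, this step is a 1,3-dipolar cycloaddition of a nitrile ylide to an alkene. Two bonds form, C2-C7 and C5-C8. The product `C[Se][C@@H]1CC=NC1` is a five-membered ring that holds one carbon-nitrogen double bond.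

How high should the climb be? The forecaster reasoned that the dipole was highly energetic and ready to react with almost any alkene, and that bending it toward the saddle point would cost little. The forecaster judged that a lone-pair donor on the alkene would do little for the barrier, so the climb should be low, a bit above that of the unsubstituted alkene. Trading a triple bond and a double bond for a double bond and two new single bonds should release a great deal of energy, and the forecaster expected a strongly downhill reaction.

Now we put up numbers. Energies are given in electronic energy at ωB97M-V/def2-TZVP//B3LYP-D3(BJ)/def2-SVP in the gas phase and a barrier is counted from the separated molecules, unless something else is named. The calculation finds a barrier of 6.3 kcal/mol in electronic energy above the separated molecules at ωB97M-V/def2-TZVP//B3LYP-D3(BJ)/def2-SVP in the gas phase. The blind forecast of 8.0 kcal/mol for the barrier in electronic energy above the separated molecules at ωB97M-V/def2-TZVP//B3LYP-D3(BJ)/def2-SVP in the gas phase came out 1.7 kcal/mol too high, which counts as a hit.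

Let us walk this same saddle point through the kinds of energy. With zero-point energy included, we write a barrier of 7.6 kcal/mol in electronic energy with zero-point energy above the separated molecules at ωB97M-V/def2-TZVP//B3LYP-D3(BJ)/def2-SVP in the gas phase. Enthalpy comes next, with a barrier of 7.1 kcal/mol in enthalpy above the separated molecules at ωB97M-V/def2-TZVP//B3LYP-D3(BJ)/def2-SVP in the gas phase. The free energy of activation is the free-energy gap between the saddle point and the starting molecules, the quantity that sets the rate of the step. The harmonic treatment gives a barrier of 18.8 kcal/mol in free energy (harmonic, 1 atm) above the separated molecules at ωB97M-V/def2-TZVP//B3LYP-D3(BJ)/def2-SVP in the gas phase. At B3LYP-D3(BJ)/def2-SVP in the gas phase, free energy (harmonic, 1 atm) in place of electronic energy raises the barrier, counted from the separated molecules, by 12.5 kcal/mol. Treating the low modes after Grimme brings us to a barrier of 19.3 kcal/mol in free energy (low modes after Grimme, 1 atm) above the separated molecules at ωB97M-V/def2-TZVP//B3LYP-D3(BJ)/def2-SVP in the gas phase. The molar standard state gives a barrier of 16.9 kcal/mol in free energy (harmonic, 1 M) above the separated molecules at ωB97M-V/def2-TZVP//B3LYP-D3(BJ)/def2-SVP in the gas phase. With the low modes after Grimme on that same standard state, we land on a barrier of 17.4 kcal/mol in free energy (low modes after Grimme, 1 M) above the separated molecules at ωB97M-V/def2-TZVP//B3LYP-D3(BJ)/def2-SVP in the gas phase.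

Now we keep the geometries and change the method. Keeping the structures of the saddle point and of the minima on both sides as B3LYP-D3(BJ)/def2-SVP gave them, the barrier in electronic energy above the separated molecules in the gas phase is 4.3 kcal/mol at B3LYP-D3(BJ)/def2-SVP, 8.0 kcal/mol at B3LYP/6-31G(d), 4.1 kcal/mol at PBE0-D3(BJ)/def2-TZVP and 6.3 kcal/mol at ωB97M-V/def2-TZVP. From B3LYP-D3(BJ)/def2-SVP to B3LYP/6-31G(d)//B3LYP-D3(BJ)/def2-SVP the barrier, counted from the separated molecules, rises by 3.7 kcal/mol; both barriers are in electronic energy in the gas phase. From B3LYP-D3(BJ)/def2-SVP to PBE0-D3(BJ)/def2-TZVP//B3LYP-D3(BJ)/def2-SVP the barrier, counted from the separated molecules, moves by 0.2 kcal/mol: the two values count as about the same; both barriers are in electronic energy in the gas phase.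

Where does the step lead? We first note a reaction energy that comes to -66.4 kcal/mol in electronic energy between the minima at the two ends of the path at B3LYP-D3(BJ)/def2-SVP in the gas phase. The path closes with a reaction energy that comes to -73.6 kcal/mol in electronic energy between the minima at the two ends of the path at ωB97M-V/def2-TZVP//B3LYP-D3(BJ)/def2-SVP in the gas phase. The separate molecules have a reaction energy that comes to -76.3 kcal/mol in electronic energy between the separate, relaxed molecules of the two sides at ωB97M-V/def2-TZVP//B3LYP-D3(BJ)/def2-SVP in the gas phase. The blind forecast of -64.0 kcal/mol for the reaction energy in electronic energy between the separate, relaxed molecules of the two sides at ωB97M-V/def2-TZVP//B3LYP-D3(BJ)/def2-SVP in the gas phase came out 12.3 kcal/mol too high.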